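`C[S@:6](=[O:3])[S:1][CH2:2]c1cccc(C(F)(F)F)c1`

Start with the ring of five reacting atoms, and keep your eye on them as you read the drawing: H2, C2, S1, S6 and O3. Here is the step as drawn: `C[S@:6](=[O:3])[S:1][CH2:2]c1cccc(C(F)(F)F)c1>>C[S:6][OH:3].FC(F)(F)c1cccc([CH:2]=[S:1])c1`. As drawn, from left to right, this step is a syn elimination of a thiosulfinate over five centres, giving a thiocarbonyl compound and a sulfenic acid.

What stands on the left? One molecule, `C[S@:6](=[O:3])[S:1][CH2:2]c1cccc(C(F)(F)F)c1`, the thiosulfinate. Its S6 holds O3 by a double bond and S1 by a single bond, and S1 links S6 to C2, the benzylic carbon. H2 is one of the two hydrogens on C2.

What stands on the right? Two molecules. One is `C[S:6][OH:3]`, the sulfenic acid, with the former H2 now on O3. The other is `FC(F)(F)c1cccc([CH:2]=[S:1])c1`, the thiocarbonyl compound, which you can also call a thioaldehyde, with C2 and S1 as its thiocarbonyl group.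

Which bond is new on the product side? H2-O3 forms. Which bonds are gone? H2-C2 breaks, and S1-S6 breaks, and that cut is what separates the two products. And the two bonds that survive in a new form? C2-S1 rises to a double bond, and S6-O3 drops to a single bond.

What sits at the reacting atoms? C2 bears the benzene ring, which has the trifluoromethyl group in the meta position. S6 bears the methyl group. As drawn, S6 is a stereocentre on the left, and on the right it is none.

Both reaction energies are differences between the separate, relaxed molecules of the two sides, product side less reactant side; in this class one molecule becomes two; geometries, harmonic frequencies and energies are all computed at B3LYP-D3(BJ)/def2-SVP in the gas phase; free energies are for ideal gases at 298.15 K, each species at 1 atm. The electronic reaction energy of this step, 14.3 kcal/mol, becomes -0.5 kcal/mol in free energy: the correction amounts to -14.8 kcal/mol. -13.1 kcal/mol is the entropy term by itself: splitting one molecule into two trades vibration for translation and rotation; beside the entropy term stands -1.7 kcal/mol of zero-point energy and thermal enthalpy. Whatever the class, over 8,144 computed steps in which one molecule becomes two, the largest with 24 non-hydrogen atoms, the median of the corrections is -15.1 kcal/mol and four in five fall between -17.1 kcal/mol and -13.3 kcal/mol; for a step whose class is not counted, that gives: electronic reaction energy less 15.1 kcal/mol, margin 2.0 kcal/mol. The margin is too narrow for some kinds of splitting, though, which take off about 18 kcal/mol. Within the class, over 83 counted steps, the correction has its median at -14.2 kcal/mol; -15.4 kcal/mol to -13.5 kcal/mol holds four of five; this step's own correction lies inside that range. To estimate the reaction energy in free energy of a further step of this class, take 14.2 kcal/mol off its electronic reaction energy and allow 1.2 kcal/mol (how far that range reaches from its median); neither margin says how accurate a reaction energy is at this level: each measures the spread of the correction. Worked on this step, the rule by the count of molecules gives -0.8 kcal/mol; computed: -0.5 kcal/mol; 0.3 kcal/mol apart, inside the count's margin of 2.0 kcal/mol. With the class's median instead, 14.3 kcal/mol less 14.2 kcal/mol makes 0.1 kcal/mol, 0.6 kcal/mol away from the computed -0.5 kcal/mol, inside the class's margin of 1.2 kcal/mol; on this step the rule by the count of molecules is the closer of the two. The def2-SVP basis is too small for the bonds of oxidised sulfur. B3LYP-D3(BJ)/def2-SVP puts this step's electronic reaction energy too low: on the same geometries ωB97M-V/def2-TZVP gives +19.6 kcal/mol. In free energy that makes +4.8 kcal/mol, which is uphill, not downhill.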